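`COC(OC)[C:9]#[C:7][CH2:6][O:2][S:4]C`

Let us look at the one thing we have changed: the group on C9. Here is the dimethoxymethyl member, drawn as the whole step with its labels, `COC(OC)[C:9]#[C:7][CH2:6][O:2][S:4]C>>COC(OC)[C:9](=[C:7]=[CH2:6])[S@:4](C)=[O:2]`. Beside it we write the reactant of the methyl member, `CC#CCOSC`. The rest of the two structures is identical.

Let us read the step off the drawing. C6 carries O2, O2 carries S4, and S4 carries a methyl group of its own. C9 and C7 share a triple bond in the reactant, and in the product C9, C7 and C6 stand in a row joined by two double bonds, while O2-S4 has gone from a single to a double bond. C9-S4 forms and C6-O2 breaks in the same step, and the reacting atoms C9, C7, C6, O2 and S4 form a ring of five atoms at the transition state. The group we varied sits directly on C9, an atom that gains a bond.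

Three questions go on the board. How high is the barrier in each member? How far has each bond come at the transition state? Where does the charge sit on the reacting atoms?

The level is ωB97M-V/def2-TZVP//B3LYP-D3(BJ)/def2-SVP in the gas phase, the energies are given in electronic energy and a barrier is counted from the minimum at the reactant end of the path, unless something else is named. Now we put the pair side by side: going from the dimethoxymethyl member to the methyl member raises the barrier in electronic energy above the minimum at the reactant end of the path at ωB97M-V/def2-TZVP//B3LYP-D3(BJ)/def2-SVP in the gas phase by 6.4 kcal/mol, from 17.4 kcal/mol to 23.8 kcal/mol.

We turn to the two saddle points. By bond order is meant the Wiberg bond order in the IAO basis, by charge the IAO charge, at B3LYP-D3(BJ)/def2-SVP. The group stands on C9. The bond to ask about is C9-S4, and then C6-O2. In the dimethoxymethyl member, which of these two has come further? At the transition state of the dimethoxymethyl member, C6-O2 is less advanced than C9-S4. Now we take both bonds as a pair, in both members: the mean share of their change in bond order that the two forming and breaking bonds have made at the transition state of the methyl member, 52%, is smaller than that at the transition state of the dimethoxymethyl member, 58%. As for the place along the path, the transition state is central in both members.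

How evenly do the two bonds change? The synchronicity at the transition state of the methyl member, 0.93, is larger than that at the transition state of the dimethoxymethyl member, 0.72. And where does each step end? The reaction energy in electronic energy between the minima at the two ends of the path at ωB97M-V/def2-TZVP//B3LYP-D3(BJ)/def2-SVP in the gas phase for the methyl member, -0.8 kcal/mol, is higher than that for the dimethoxymethyl member, -4.2 kcal/mol.

Now we write the charges on the reacting atoms, and C9 carries the group we varied. The charge on C9 at the transition state of the dimethoxymethyl member, -0.16 e, is more negative than that at the transition state of the methyl member, -0.06 e. The partner of C9 in the new bond is S4, and there the charge on S4 at the transition state of the methyl member, 0.69 e, is more negative than that at the transition state of the dimethoxymethyl member, 0.79 e. C6 is the carbon whose bond to O2 breaks. The charge on C6 at the transition state of the methyl member, -0.16 e, is more negative than that at the transition state of the dimethoxymethyl member, -0.11 e.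

Does the charge on C6 go along with the barrier in this pair?

In this pair the lower barrier in electronic energy above the minimum at the reactant end of the path at ωB97M-V/def2-TZVP//B3LYP-D3(BJ)/def2-SVP in the gas phase goes with the less negative charge on C6 at the transition state.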